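`[CH:7]#[N+:3][CH2-:1].CS(=O)(=O)[C:5](C)=[CH2:4]`

Two bonds have to be made in this step, C7-C5 and C1-C4, and C5-C4 drops to a single bond while C7-N3 drops from a triple to a double bond. One reactant, `[CH:7]#[N+:3][CH2-:1]`, brings C7, N3 and C1, with N3 standing between the two carbons that take up new bonds. The other reactant, the alkene `CS(=O)(=O)[C:5](C)=[CH2:4]`, brings C5 and its methylene end C4, and C5 carries a methyl group and a methylsulfonyl group. C7 is to bond to C5 and C1 to C4, so a ring closes. The product `C[C@:5]1(S(C)(=O)=O)[CH:7]=[N:3][CH2:1][CH2:4]1` has a five-membered ring. C5 ends up as a ring carbon bonded to C7 and C4, still carrying its methyl group and the methylsulfonyl group.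

The second member of the pair changes one thing. In the alkene `C[C:5](C=O)=[CH2:4]` a formyl group stands on C5 in place of the methylsulfonyl group, and the product is `C[C@@:5]1(C=O)[CH:7]=[N:3][CH2:1][CH2:4]1`. The reactant that brings C7, N3 and C1 stays the same, and so does the methyl group on C5. The varied group therefore sits directly on a reacting atom, one at which a new bond forms, and one bond away from C4.

This exchange opens several questions. What happens to the barrier? Does the change of group show at C7-C5, the bond made at the carbon that carries it, or also at C1-C4, which is made at the neighbouring carbon? Where does each member end?

What follows is electronic energy at ωB97M-V/def2-TZVP on geometries from B3LYP-D3(BJ)/def2-SVP in the gas phase wherever nothing else is named, with each barrier counted from the separated molecules. In the calculation, going from the formyl member to the methylsulfonyl member lowers the barrier in electronic energy above the separated molecules at ωB97M-V/def2-TZVP//B3LYP-D3(BJ)/def2-SVP in the gas phase by 3.1 kcal/mol, from 3.8 kcal/mol to 0.7 kcal/mol.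

The bond at the carbon carrying the varied group is the place to begin. In the optimised structures, C7-C5 at the transition state of the methylsulfonyl member, 2.44 Å, is shorter than that bond at the transition state of the formyl member, 2.54 Å. Turning to C4, where the methylene end meets C1, C1-C4 at the transition state of the formyl member, 2.37 Å, is shorter than that bond at the transition state of the methylsulfonyl member, 2.48 Å. Each member's two distances can also be read against each other: C7-C5 at the transition state of the methylsulfonyl member, 2.44 Å, is shorter than C1-C4, 2.48 Å, and C7-C5 at the transition state of the formyl member, 2.54 Å, is longer than C1-C4, 2.37 Å.

How far has each bond come, and how evenly do the two change? Bond orders are Wiberg bond orders in the IAO basis, at B3LYP-D3(BJ)/def2-SVP. At the transition state of the methylsulfonyl member, C1-C4 and C7-C5 are about equally far along. Across the pair, the two members are about the same in the share of its change in bond order that C7-C5 has made and the share of its change in bond order that C1-C4 has made, all at the transition state. As for the place of the saddle point on the path, the transition state is early in both members.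

Where does the step end for each member? The reaction energy in electronic energy between the separate, relaxed molecules of the two sides at ωB97M-V/def2-TZVP//B3LYP-D3(BJ)/def2-SVP in the gas phase for the formyl member, -71.4 kcal/mol, is higher than that for the methylsulfonyl member, -77.6 kcal/mol.

The two members also have a barrier at the method used for their geometries, and there the barrier in electronic energy above the separated molecules at B3LYP-D3(BJ)/def2-SVP in the gas phase for the methylsulfonyl member, -3.9 kcal/mol, is lower than that for the formyl member, 0.9 kcal/mol.

Does the barrier go along with the C7-C5 distance at the transition state in this pair?

In this pair the lower barrier in electronic energy above the separated molecules at ωB97M-V/def2-TZVP//B3LYP-D3(BJ)/def2-SVP in the gas phase goes with the shorter C7-C5 distance at the transition state.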